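Start with what sits on the reacting atoms in `C[C:1](=[O:8])/[CH:9]=[CH:5]\[O:7][C:3](=O)C1CC1>>C/[C:1]([O:8][C:3](=O)C1CC1)=[CH:9]/[CH:5]=[O:7]`. C1 carries a methyl group and the carbonyl oxygen O8. C3 is an acyl carbon, bearing its own carbonyl oxygen and a cyclopropane ring. O7 joins C3 to C5, and C5 is linked through C9 to C1, so the chain O8, C1, C9, C5, O7 has an oxygen at each end.

What has to change? O8-C3 forms and O7-C3 breaks. Along the chain, C1-C9 rises to a double bond, C5-O7 rises to a double bond, O8-C1 drops to a single bond and C9-C5 drops to a single bond. The step drawn here, read from left to right, is a 1,5-shift of an acyl group between the two oxygens of an enol ester of a 1,3-dicarbonyl compound.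

How high should that climb be? The forecaster reasoned that the shift would have to bring a neutral carbonyl oxygen onto an ester carbon with no catalyst. It expected the leaving oxygen to develop negative charge that the conjugated chain would only partly take up. The forecaster concluded that this cost should fix the height of the barrier.

And which side should lie lower? The forecaster reasoned that the two sides would be nearly symmetric. It thought a ketone carbonyl would be better stabilized than an aldehyde carbonyl. It pictured the alkene of the product as the more substituted one. The forecaster concluded that the two effects would partly cancel and that the product would lie uphill.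

Now to the calculation: barriers are counted from the reactant at its lowest located minimum; unless something else is named they are given in electronic energy, in the gas phase, at ωB97M-V/def2-TZVP//B3LYP-D3(BJ)/def2-SVP. Take the bare climb, and you have a barrier in electronic energy above the reactant at its lowest located minimum at ωB97M-V/def2-TZVP//B3LYP-D3(BJ)/def2-SVP in the gas phase that comes to 19.3 kcal/mol. The blind forecast of 28.0 kcal/mol for the barrier in electronic energy above the reactant at its lowest located minimum at ωB97M-V/def2-TZVP//B3LYP-D3(BJ)/def2-SVP in the gas phase lies 8.7 kcal/mol over the calculated value.

What do you get once the vibrations enter? Zero-point energy brings a barrier in electronic energy with zero-point energy above the reactant at its lowest located minimum at ωB97M-V/def2-TZVP//B3LYP-D3(BJ)/def2-SVP in the gas phase that comes to 18.2 kcal/mol. Enthalpy brings a barrier in enthalpy above the reactant at its lowest located minimum at ωB97M-V/def2-TZVP//B3LYP-D3(BJ)/def2-SVP in the gas phase that comes to 17.9 kcal/mol. Next comes a barrier in free energy (harmonic, 1 atm) above the reactant at its lowest located minimum at ωB97M-V/def2-TZVP//B3LYP-D3(BJ)/def2-SVP in the gas phase that comes to 19.5 kcal/mol. Treat the low modes after Grimme and you reach a barrier in free energy (low modes after Grimme, 1 atm) above the reactant at its lowest located minimum at ωB97M-V/def2-TZVP//B3LYP-D3(BJ)/def2-SVP in the gas phase that comes to 19.0 kcal/mol.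

What is a standard state? For a free energy of dissolved species, it is the reference concentration at which every species is counted. Switch to that reference and you read a barrier in free energy (harmonic, 1 M) above the reactant at its lowest located minimum at ωB97M-V/def2-TZVP//B3LYP-D3(BJ)/def2-SVP in the gas phase that comes to 19.5 kcal/mol. With the low modes after Grimme, the same switch gives a barrier in free energy (low modes after Grimme, 1 M) above the reactant at its lowest located minimum at ωB97M-V/def2-TZVP//B3LYP-D3(BJ)/def2-SVP in the gas phase that comes to 19.0 kcal/mol.

Keep the geometries and change the level: what then? With the saddle point and the minima on both sides kept as optimised at B3LYP-D3(BJ)/def2-SVP, the barrier in electronic energy above the reactant at its lowest located minimum in the gas phase comes to 17.2 kcal/mol at B3LYP-D3(BJ)/def2-SVP, 18.6 kcal/mol at B3LYP/6-31G(d), 21.8 kcal/mol at M06-2X/6-31G(d), 22.1 kcal/mol at M06-2X/def2-TZVP and 19.3 kcal/mol at ωB97M-V/def2-TZVP. And against the geometry's own level? In electronic energy in the gas phase, the change from B3LYP-D3(BJ)/def2-SVP to B3LYP/6-31G(d)//B3LYP-D3(BJ)/def2-SVP raises the barrier, counted from the reactant at its lowest located minimum, by 1.4 kcal/mol. In electronic energy in the gas phase, the change from B3LYP-D3(BJ)/def2-SVP to M06-2X/6-31G(d)//B3LYP-D3(BJ)/def2-SVP raises the barrier, counted from the reactant at its lowest located minimum, by 4.6 kcal/mol. In electronic energy in the gas phase, the change from B3LYP-D3(BJ)/def2-SVP to M06-2X/def2-TZVP//B3LYP-D3(BJ)/def2-SVP raises the barrier, counted from the reactant at its lowest located minimum, by 4.9 kcal/mol.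

Where does the step lead? The path ends with a reaction energy of 0.4 kcal/mol in electronic energy between the minima at the two ends of the path at ωB97M-V/def2-TZVP//B3LYP-D3(BJ)/def2-SVP in the gas phase. You also find a reaction energy of -0.2 kcal/mol in electronic energy between the minima at the two ends of the path at B3LYP-D3(BJ)/def2-SVP in the gas phase. The calculation adds a reaction energy of 2.9 kcal/mol in electronic energy between the separate, relaxed molecules of the two sides at ωB97M-V/def2-TZVP//B3LYP-D3(BJ)/def2-SVP in the gas phase. The blind forecast of 2.0 kcal/mol for the reaction energy in electronic energy between the separate, relaxed molecules of the two sides at ωB97M-V/def2-TZVP//B3LYP-D3(BJ)/def2-SVP in the gas phase lies 0.9 kcal/mol under the calculated value and counts as a hit.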